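The bonds to be made and broken stand in the labelled reaction `CC(C)[CH-:9][N+:7](C)(C)[CH2:6][CH3:1]>>[CH2:1]=[CH2:6].CC(C)[CH2:9][N:7](C)C`. The step drawn here, read from left to right, is an alpha',beta elimination of a free ammonium ylide over five centres, the ylide carbon taking the beta hydrogen, giving an alkene and a tertiary amine. H1-C9 is the one bond that forms, H1-C1 and C6-N7 are the two that break, and C1-C6 rises to a double bond. The reactant `[CH3:1][CH2:6][N+:7](C)(C)[CH-:9]C(C)C` is a neutral molecule with two formal charges on adjacent atoms: plus on N7 and minus on C9. N7 carries four carbons: two methyl groups, C6 and C9. C9 bears one hydrogen and a carbon with two methyl groups. C6 is a methylene carbon joined to C1, and C1 is a methyl carbon that holds H1 among its three hydrogens. The products are ethene, `[CH2:1]=[CH2:6]`, made of C1 and C6, and the amine `CC(C)[CH2:9][N:7](C)C`, where N7 and C9 are uncharged and C9 is a methylene carbon holding the former H1. No structure was relaxed in a solvent model: each such model acts on the gas-phase geometries as they are; one level serves throughout, B3LYP-D3(BJ)/def2-SVP, and the energies are electronic; the zero of every barrier is the reactant at its lowest located minimum. For this step the calculation gives a barrier of 8.6 kcal/mol in the gas phase and of 11.0 kcal/mol in a conductor-like polarizable continuum model of toluene; that makes a shift of +2.4 kcal/mol. In the class as counted, 35 steps, the barrier shifts by a median of +3.4 kcal/mol, in eight of ten steps by +2.4 kcal/mol to +4.3 kcal/mol; this step belongs to those counted and lies at the lower edge of that span. For a further step that belongs to this class, to get the barrier in the conductor-like model of toluene, add 3.4 kcal/mol to the one in the gas phase; the margin that goes with the estimate is 1.0 kcal/mol, the farthest that the span runs from its median; the margin tells how well the one medium's barrier can stand in for the other's, nothing on the continuum model's accuracy. For the step at hand, 8.6 kcal/mol plus 3.4 kcal/mol gives 12.0 kcal/mol; the calculation in the conductor-like model of toluene gives 11.0 kcal/mol, and that leaves 1.0 kcal/mol, inside the margin; without the 3.4 kcal/mol of the rule the gap is 2.4 kcal/mol.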